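Looking at `[CH2:6]=[NH:3]` next to `C[C:8](=O)[O:9]O`, the forecaster thought at once of an acyl transfer. It reasoned that the lone pair on N3 should make that atom the nucleophilic end, and that C8 should be the carbon it attacks. The forecaster pictured O9 as a leaving group that would swing across onto C6 while it departs from C8. The forecaster argued that a ring this small would keep the forming and breaking bonds from all lining up at once, so the barrier should be a real obstacle when counted from the complex. On geometry, the forecaster judged that N3-C8 should be the more advanced contact, since it thought of C8 as the best electrophile and of N3 as the best nucleophile. It reasoned that C8-O9 would have to loosen before O9 could reach C6, so C6-O9 was expected to stay long. The forecaster concluded that this balance of advanced and unfinished changes should put the saddle point in the middle of the path.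

Bookkeeping for myself, straight from the drawings. N3-C8 forms, C6-O9 forms, C8-O9 breaks. C6-N3 drops to a single bond. The reacting atoms N3, C6, O9 and C8 make a ring of four atoms at the transition state. The product is `C[C:8](=O)[NH:3][CH2:6][O:9]O`, with the acetyl group now on nitrogen and the hydroperoxy group on the methylene carbon. For naming, partner A is `C[C:8](=O)[O:9]O`, which bears C8 and O9, and partner B is `[CH2:6]=[NH:3]`, which bears N3 and C6.

Now the computed geometry, bond by bond. The optimised saddle point has N3-C8 measuring 1.52 Å at the transition state, against N3-C8 measuring 1.36 Å at the product end of the path. On this contact, the blind forecast of 1.65 Å for N3-C8 at the transition state came out 0.13 Å too long, which counts as a hit. The other new bond is a different matter: the same structure shows C6-O9 measuring 2.27 Å, and the bond ends as C6-O9 measuring 1.40 Å at the product end of the path. The blind forecast of 2.00 Å for C6-O9 at the transition state came out 0.27 Å too short. For the bond that goes, the path starts with C8-O9 measuring 1.35 Å at the reactant end of the path and reaches C8-O9 measuring 1.88 Å at the transition state.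

What moves at the saddle point? The structure has a single imaginary frequency of 246i cm-1. Within that mode, of the stretching of the three forming and breaking bonds in the imaginary mode, C8-O9 makes up 50%, and of the stretching of the three forming and breaking bonds in the imaginary mode, C6-O9 makes up 44%. By contrast, of the stretching of the three forming and breaking bonds in the imaginary mode, N3-C8 makes up 5%.

A note on definitions ahead of the electronic quantities: by bond order is meant the Wiberg bond order in the IAO basis, by charge the IAO charge, at B3LYP-D3(BJ)/def2-SVP. Charge moves between the fragments, as partner B has given up 0.40 e of charge at the transition state. Atom by atom, I want O9 noted: O9 with a charge of -0.16 e at the reactant end of the path, then O9 with a charge of -0.35 e at the transition state. Likewise for nitrogen there is N3 with a charge of -0.41 e at the reactant end of the path and N3 with a charge of -0.22 e at the transition state.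

How far along is each bond? In the calculation N3-C8 stands at 66% of its change in bond order, while C8-O9 stands at 63% of its change in bond order. For the remaining one, C6-O9 stands at 29% of its change in bond order. Over the whole set, the three forming and breaking bonds have made 53% of their change in bond order on average. As to where that places the saddle point, the blind forecast that the transition state would be central holds: the saddle point is central.

Energies come at the end of these notes. Convention to remember: barriers are counted from the complex of the two partners; unless something else is named they are given in electronic energy, in the gas phase, at ωB97M-V/def2-TZVP//B3LYP-D3(BJ)/def2-SVP. From end to end the step comes with a -17.7 kcal/mol reaction energy in electronic energy between the minima at the two ends of the path at ωB97M-V/def2-TZVP//B3LYP-D3(BJ)/def2-SVP in the gas phase. For the method check I noted a barrier in electronic energy above the complex of the two partners at B3LYP-D3(BJ)/def2-SVP in the gas phase that comes to 39.5 kcal/mol. A second functional returns a barrier in electronic energy above the complex of the two partners at M06-2X/def2-TZVP//B3LYP-D3(BJ)/def2-SVP in the gas phase that comes to 45.5 kcal/mol. The reference value is a barrier in electronic energy above the complex of the two partners at ωB97M-V/def2-TZVP//B3LYP-D3(BJ)/def2-SVP in the gas phase that comes to 44.4 kcal/mol. Regarding the height, the blind forecast of 32.0 kcal/mol for the barrier in electronic energy above the complex of the two partners at ωB97M-V/def2-TZVP//B3LYP-D3(BJ)/def2-SVP in the gas phase came out 12.4 kcal/mol too low.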